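The case discussed here is a single step, and the account begins at the reactant end of the path, where no bond has started to change. The reaction as drawn is `C[CH2:7][N:5]([C:3](=[NH2+])[N:8]=[CH2:4])[CH2-:6]>>C[CH2:7][CH2:4]/[N:8]=[C:3](/N)[N:5]=[CH2:6]`. On the left, N5 carries three groups: an ethyl group bound through C7, the methylene carbon C6, and C3. C6 bears the formal negative charge. C3 holds a doubly bonded, unlabelled nitrogen with the formal positive charge, and it is singly bonded to N8, which in turn is doubly bonded to the methylene carbon C4. On the right, the drawn structure has no formal charges, and a propyl chain stands on N8.

Reading the two sides against each other, one bond forms, C4-C7, and one breaks, C7-N5, so the ethyl group passes from N5 to C4. Four further bonds change their order: C6-N5 rises to a double bond, C4-N8 drops to a single bond, C3-N8 rises to a double bond, and the bond from C3 to the unlabelled nitrogen drops to a single bond. Three matters remain open: the place of the transition state, the height of the barrier, and the order of the two changes at C7. Each is taken up in its turn along the path.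

Unless something else is named, an energy here is an electronic energy at B3LYP-D3(BJ)/def2-SVP in the gas phase, and a barrier is counted from the minimum at the reactant end of the path. The bond orders are of Wiberg's kind, in the IAO basis. The atom to look at is C7, which both bonds share. In the calculation, 4% into the stretch of the path in which the bonds change, the electronic energy at B3LYP-D3(BJ)/def2-SVP in the gas phase stands at 17.9 kcal/mol above the minimum at the reactant end of the path; C4-C7 is 2.80 Å long (bond order 0.02), C7-N5 is 1.69 Å long (0.85).

Where does the transition state lie? As computed, the transition state lies at 41% of the stretch of the path in which the bonds change. The atom to look at there is again C7. On the calculated path, 41% into the stretch of the path in which the bonds change, the electronic energy at B3LYP-D3(BJ)/def2-SVP in the gas phase stands at 36.6 kcal/mol above the minimum at the reactant end of the path; C4-C7 is 2.60 Å long (bond order 0.25), C7-N5 is 2.15 Å long (0.38). The point at 41% of that stretch is not the path's end: its energy stands 76.2 kcal/mol above the minimum at the product end of the path. The calculation arrives at a reaction energy in electronic energy between the minima at the two ends of the path at B3LYP-D3(BJ)/def2-SVP in the gas phase that comes to -39.6 kcal/mol.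

How high is the barrier? The calculation yields a barrier in electronic energy above the minimum at the reactant end of the path at B3LYP-D3(BJ)/def2-SVP in the gas phase that comes to 36.6 kcal/mol. Right beside it stands a barrier in electronic energy above the minimum at the reactant end of the path at ωB97M-V/def2-TZVP//B3LYP-D3(BJ)/def2-SVP in the gas phase that comes to 38.5 kcal/mol.

Do C7-N5 and C4-C7 change together or one after the other? Along the path C4-C7 lags behind C7-N5. At which place in the stretch is each of the two bonds half changed? C7-N5 is half changed at 33% of the stretch of the path in which the bonds change, and C4-C7 is half changed at 60% of that stretch. How far have the bond changes come at the transition state? Judged by how far the bond changes have come at the transition state, 42% on average (under 40% early, over 60% late), the transition state is central; the per cent of the stretch says where it lies on the way, which is another measure. For the step as a whole, along the path the bonds change in one stage.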